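Which end of this alkyne bonds to which end of this azide, and how high is the barrier each way?

Start with what sits on the reacting atoms, before any energy comes in. The azide is `COc1ccc([N:2]=[N+:4]=[N-:1])cc1`. Its chain runs N2, N4, N1: N2 bears the para-methoxyphenyl ring, N4 is the middle nitrogen, and N1 is the bare terminal nitrogen. The partner is `CS[C:6]#[CH:3]`. Its triple bond joins C6, which carries the methylthio group, to C3, which carries a hydrogen. Each partner thus has a substituted end and a bare end, and there are two ways to close a ring.

One path is `COc1ccc([N:2]=[N+:4]=[N-:1])cc1.CS[C:6]#[CH:3]>>COc1ccc(-[n:2]2[n:4][n:1][cH:3][c:6]2SC)cc1`. Here N2-C6 forms and N1-C3 forms, placing the substituted carbon at the substituted nitrogen in `COc1ccc(-n2nncc2SC)cc1`. The rival path is `COc1ccc([N:2]=[N+:4]=[N-:1])cc1.CS[C:6]#[CH:3]>>COc1ccc(-[n:2]2[n:4][n:1][c:6](SC)[cH:3]2)cc1`. Here N2-C3 forms and N1-C6 forms, placing the substituted carbon at the terminal nitrogen in `COc1ccc(-n2cc(SC)nn2)cc1`. Both products hold a ring of five atoms, with three nitrogens in a row and two carbons.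

What would one expect from these structures alone? The forecaster reasoned that the sulfur lone pair would push density along the triple bond toward C3. It thought that C3 would become the nucleophilic end and that C6 would be comparatively electron-poor. The forecaster assumed that the azide's accepting orbital would have its largest lobe on N1. Donation from the alkyne into the azide should govern the approach. Matching the largest coefficients should then pair C3 with N1 and C6 with N2. The forecaster argued that the opposite pairing would be a mismatch. Repulsion between the methylthio group and the aryl ring should eat into that preference. The forecaster expected that the substituted carbon at substituted nitrogen path would still have the lower barrier.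

What follows is electronic energy at ωB97M-V/def2-TZVP on geometries from B3LYP-D3(BJ)/def2-SVP in the gas phase, with each barrier counted from the separated molecules, wherever nothing else is named. For the two barriers, the blind forecast that the substituted carbon at substituted nitrogen path would have the lower barrier does not hold: the barrier in electronic energy above the separated molecules at ωB97M-V/def2-TZVP//B3LYP-D3(BJ)/def2-SVP in the gas phase on the substituted carbon at terminal nitrogen path, 18.4 kcal/mol, and that on the substituted carbon at substituted nitrogen path, 18.7 kcal/mol, are about the same.

How far have the bonds come at those saddle points? By bond order is meant the Wiberg bond order in the IAO basis, by charge the IAO charge, at B3LYP-D3(BJ)/def2-SVP. The transition state is early in both paths. Take the path that puts C6 on N2, where the reacting atoms form a ring of five atoms at the transition state. There, N2-C6 stands at 19% of its change in bond order at the transition state of the substituted carbon at substituted nitrogen path, and N1-C3 stands at 25% of its change in bond order. Now the path that puts C6 on N1: N2-C3 stands at 24% of its change in bond order at the transition state of the substituted carbon at terminal nitrogen path, and N1-C6 stands at 21% of its change in bond order. At the transition state of the substituted carbon at terminal nitrogen path, N2-C3 and N1-C6 are about equally far along.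

Set the two barriers side by side: the barrier in electronic energy above the separated molecules at ωB97M-V/def2-TZVP//B3LYP-D3(BJ)/def2-SVP in the gas phase of the substituted carbon at substituted nitrogen path and that of the substituted carbon at terminal nitrogen path lie 0.3 kcal/mol apart, which counts as about the same. The substituted carbon at terminal nitrogen path and the substituted carbon at substituted nitrogen path lie too close to name a winner.

Where do the two saddle points differ in charge? For the azide ends, the two paths are about the same in the charge on N2 and the charge on N1, all at the transition state. The alkyne carbons are the place to look next. They carry -0.18 e on C6 at the transition state of the substituted carbon at substituted nitrogen path and -0.24 e on C3. The rival path has -0.22 e on C3 at the transition state of the substituted carbon at terminal nitrogen path and -0.22 e on C6.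

The two ring products are the next thing to compare: the reaction energy in electronic energy between the separate, relaxed molecules of the two sides at ωB97M-V/def2-TZVP//B3LYP-D3(BJ)/def2-SVP in the gas phase on the substituted carbon at terminal nitrogen path, -72.0 kcal/mol, and that on the substituted carbon at substituted nitrogen path, -71.2 kcal/mol, are about the same. For the barriers from the method behind the geometries, the barrier in electronic energy above the separated molecules at B3LYP-D3(BJ)/def2-SVP in the gas phase on the substituted carbon at terminal nitrogen path, 13.3 kcal/mol, and that on the substituted carbon at substituted nitrogen path, 12.5 kcal/mol, are about the same.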